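Let us put the step on the board: `C=C/[CH:4]=[N+:3](/C)[CH2-:9].C/[CH:2]=[CH:6]/CC#N>>C=C[C@H:4]1[N:3](C)[CH2:9][C@H:2](C)[C@H:6]1CC#N`.

The step drawn here, read from left to right, is a 1,3-dipolar cycloaddition of an azomethine ylide to an alkene.

To name the two molecules, partner A is `C=C/[CH:4]=[N+:3](\[CH2-:9])C`, which bears N3, C4 and C9, and partner B is `C/[CH:2]=[CH:6]/CC#N`, which bears C2 and C6.

The forecaster judged partner B an unactivated internal alkene at first sight. It reasoned that a cyano group one carbon removed from the alkene would give only a weak inductive pull. Before we follow that thought, let us read the drawing. C2 carries a methyl group, C6 a cyanomethyl group, and C4 a vinyl group, while C9 is a bare methylene end. Two new bonds form, C4-C6 and C9-C2, and the product carries a ring of five atoms: N3, C9, C2, C6 and C4.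

Take the height of the climb next. With such an alkene the forecaster expected a barrier above that of a cyano-substituted or ester-substituted alkene. The forecaster thought the ylide would still be a reactive dipole. It reasoned that the loss of translational and rotational entropy would add to the enthalpic hurdle.

Now the two ends of partner A. The forecaster pictured them as unequal. It reasoned that C9 would be the more nucleophilic end and would reach farther toward C2. It expected C4 to be stabilised by its vinyl group and to stay farther from C6. The C4-C6 distance should then be the longer of the two.

That leaves the look of the transition state. The forecaster reasoned that an unactivated alkene would put it before the midpoint of the path (a mistaken reason, since a less reactive alkene tends, if anything, to make a transition state later). Both forming bonds should still be stretched well beyond their final single-bond lengths. It concluded that the transition state would be early.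

Let us turn to the calculation and fix our convention on the board: unless something else is named, barriers are counted from the separated molecules and given in free energy (low modes after Grimme, 1 atm), in the gas phase, at ωB97M-V/def2-TZVP//B3LYP-D3(BJ)/def2-SVP. The path has a single stage, and its saddle point has a single imaginary frequency of 317i cm-1. On the geometries optimised at B3LYP-D3(BJ)/def2-SVP, the saddle point's and those of the minima on both sides, the barrier in free energy (low modes after Grimme, 1 atm) above the separated molecules in the gas phase comes to 14.9 kcal/mol at B3LYP-D3(BJ)/def2-SVP, 19.4 kcal/mol at M06-2X/def2-TZVP, 17.7 kcal/mol at ωB97X-D/6-311+G(d,p), 19.5 kcal/mol at ωB97X-D/def2-TZVP and 18.9 kcal/mol at ωB97M-V/def2-TZVP. The blind forecast of 22.0 kcal/mol for the barrier in free energy (low modes after Grimme, 1 atm) above the separated molecules at ωB97M-V/def2-TZVP//B3LYP-D3(BJ)/def2-SVP in the gas phase came out 3.1 kcal/mol too high. Beyond the saddle point lies the product, with a reaction energy of -48.3 kcal/mol between the separate, relaxed molecules of the two sides, in free energy (low modes after Grimme, 1 atm) at ωB97M-V/def2-TZVP//B3LYP-D3(BJ)/def2-SVP in the gas phase.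

Now the frontier orbitals of the two partners. Partner A brings the HOMO of partner A at -4.2 eV at B3LYP-D3(BJ)/def2-SVP and the LUMO of partner A at -0.9 eV at B3LYP-D3(BJ)/def2-SVP. Partner B brings the HOMO of partner B at -7.4 eV at B3LYP-D3(BJ)/def2-SVP and the LUMO of partner B at -0.2 eV at B3LYP-D3(BJ)/def2-SVP. The gap from the HOMO of partner A to the LUMO of partner B at B3LYP-D3(BJ)/def2-SVP, 4.0 eV, is smaller than the gap from the HOMO of partner B to the LUMO of partner A at B3LYP-D3(BJ)/def2-SVP, 6.5 eV.

We go to the geometry of the saddle point. The optimised structure has C4-C6 at 2.69 Å at the transition state. The forecast of 2.35 Å for C4-C6 came out 0.34 Å too short. The other forming bond comes in with C9-C2 at 2.24 Å. The forecast of 2.20 Å for C9-C2 came out 0.04 Å too short, which counts as a hit. For scale, the path ends with C4-C6 at 1.56 Å at the product end of the path and C9-C2 at 1.54 Å. Let us also look at the motion across the saddle point. Of the stretching of the two forming bonds in the imaginary mode, C4-C6 makes up 23%, and of the stretching of the two forming bonds in the imaginary mode, C9-C2 makes up 77%.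

How far has the electronic reorganisation gone? We write the definitions up: charges are IAO charges and bond orders are Wiberg bond orders in the IAO basis, at B3LYP-D3(BJ)/def2-SVP. Let us begin with the charge passing between the partners. Partner A has given up 0.13 e of charge at the transition state, and partner B has taken up 0.13 e of charge at the transition state. At the new bonds, the calculation has a C4-C6 bond order of 0.21 at the transition state and a C9-C2 bond order of 0.34. In the framework of the two partners, we find a C4-N3 bond order of 1.26, a C6-C2 bond order of 1.57 and an N3-C9 bond order of 1.30. Measured against the whole path, C4-C6 has made 20% of its change in bond order, and C9-C2 has made 33% of its change in bond order. The two forming bonds have made 27% of their change in bond order on average, and the step has a synchronicity of 0.76 at the transition state. The blind forecast that the transition state would be early holds: this is an early transition state.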